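I look at the drawing: `Clc1ccccc1-[c:7]1[n:8][n:11][cH:1][n:5][n:3]1.CO[C:4]#[CH:9]>>CO[C:4]1=[CH:9][C@:7]2(c3ccccc3Cl)[N:8]=[N:11][C@H:1]1[N:5]=[N:3]2`. The left partner is a six-membered ring of C7, N8, N11, C1, N5 and N3. C7 carries a chlorophenyl group, with the chlorine on the ring carbon next to the point of attachment. C1 carries a hydrogen and nothing else. Each of these two carbons sits between two ring nitrogens. In the alkyne, C4 carries the methoxy group and C9 carries a hydrogen.

I read the bonds next. C7-C9 forms, and C1-C4 forms. C9-C4 drops to a double bond. C7-N3, C7-N8, N5-C1 and N11-C1 each drop to a single bond. N3-N5 and N8-N11 each rise to a double bond. The product has three bridges between C7 and C1: N8 and N11, N3 and N5, C9 and C4.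

The step drawn here, read from left to right, is a Diels-Alder reaction of an azine with an alkyne.

I have one set of structures: the saddle point and the minima on both sides were optimised at B3LYP-D3(BJ)/def2-SVP. Every other level is a single point on those structures. What does each of those levels do to the barrier? How high is the barrier at each one? What becomes of the reaction energy?

I fix my terms now: what follows is electronic energy at B3LYP-D3(BJ)/def2-SVP in the gas phase, with each barrier counted from the separated molecules, wherever nothing else is named.

I take the shifts one level at a time. For the first single point, in electronic energy in the gas phase, the change from B3LYP-D3(BJ)/def2-SVP to B3LYP/6-31G(d)//B3LYP-D3(BJ)/def2-SVP raises the barrier, counted from the separated molecules, by 8.2 kcal/mol. The next one keeps the functional of the optimisation and swaps the basis set: in electronic energy in the gas phase, the change from B3LYP-D3(BJ)/def2-SVP to B3LYP-D3(BJ)/def2-TZVP//B3LYP-D3(BJ)/def2-SVP raises the barrier, counted from the separated molecules, by 3.8 kcal/mol. Now I take another functional on the basis set of the optimisation: in electronic energy in the gas phase, the change from B3LYP-D3(BJ)/def2-SVP to ωB97X-D/def2-SVP//B3LYP-D3(BJ)/def2-SVP raises the barrier, counted from the separated molecules, by 4.0 kcal/mol. I finish with that same functional on the remaining basis set: in electronic energy in the gas phase, the change from B3LYP-D3(BJ)/def2-SVP to ωB97X-D/def2-TZVP//B3LYP-D3(BJ)/def2-SVP raises the barrier, counted from the separated molecules, by 7.6 kcal/mol.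

Now the barriers themselves, in the same order. My starting point is a barrier that comes to 10.8 kcal/mol in electronic energy above the separated molecules at B3LYP-D3(BJ)/def2-SVP in the gas phase. The first single point gives a barrier that comes to 19.0 kcal/mol in electronic energy above the separated molecules at B3LYP/6-31G(d)//B3LYP-D3(BJ)/def2-SVP in the gas phase. Next I have a barrier that comes to 14.6 kcal/mol in electronic energy above the separated molecules at B3LYP-D3(BJ)/def2-TZVP//B3LYP-D3(BJ)/def2-SVP in the gas phase. Then comes a barrier that comes to 14.8 kcal/mol in electronic energy above the separated molecules at ωB97X-D/def2-SVP//B3LYP-D3(BJ)/def2-SVP in the gas phase. The last entry is a barrier that comes to 18.4 kcal/mol in electronic energy above the separated molecules at ωB97X-D/def2-TZVP//B3LYP-D3(BJ)/def2-SVP in the gas phase.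

One question is still open, the reaction energy, and I keep the same order for it. The optimisation's own level has a reaction energy that comes to -48.8 kcal/mol in electronic energy between the separate, relaxed molecules of the two sides at B3LYP-D3(BJ)/def2-SVP in the gas phase. The first single point brings a reaction energy that comes to -42.5 kcal/mol in electronic energy between the separate, relaxed molecules of the two sides at B3LYP/6-31G(d)//B3LYP-D3(BJ)/def2-SVP in the gas phase. The swapped basis set brings a reaction energy that comes to -43.7 kcal/mol in electronic energy between the separate, relaxed molecules of the two sides at B3LYP-D3(BJ)/def2-TZVP//B3LYP-D3(BJ)/def2-SVP in the gas phase. With the other functional I note a reaction energy that comes to -51.3 kcal/mol in electronic energy between the separate, relaxed molecules of the two sides at ωB97X-D/def2-SVP//B3LYP-D3(BJ)/def2-SVP in the gas phase. I close with a reaction energy that comes to -46.9 kcal/mol in electronic energy between the separate, relaxed molecules of the two sides at ωB97X-D/def2-TZVP//B3LYP-D3(BJ)/def2-SVP in the gas phase.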